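`Br[C:6]#[N+:8][O-:2].C[C:7](C)=[N:4]C(F)(F)F`

Five atoms, C6, N8, O2, C7 and N4, make up the ring in which the bonds change, and the reaction as drawn is `Br[C:6]#[N+:8][O-:2].C[C:7](C)=[N:4]C(F)(F)F>>C[C:7]1(C)[O:2][N:8]=[C:6](Br)[N:4]1C(F)(F)F`. As drawn, from left to right, this step is a 1,3-dipolar cycloaddition of a nitrile oxide to an imine. C6 carries the bromine, C7 the two methyl groups and N4 the trifluoromethyl group. In the product, C6-N4 and O2-C7 are new bonds that close the ring, C6-N8 drops to a double bond, and N4-C7 drops to a single bond.

One saddle point stands between the two ends of this path, yet its barrier can be quoted as several different numbers. How high does it lie above the separated molecules? What becomes of that number as one kind of energy gives way to the next? And what becomes of it when the same geometries are taken to other levels?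

What follows is electronic energy at ωB97M-V/def2-TZVP on geometries from B3LYP-D3(BJ)/def2-SVP in the gas phase wherever nothing else is named, with each barrier counted from the separated molecules. On this basis the step has a barrier in electronic energy above the separated molecules at ωB97M-V/def2-TZVP//B3LYP-D3(BJ)/def2-SVP in the gas phase that comes to 9.3 kcal/mol.

Zero-point energy is the first term to enter, and the step then shows a barrier in electronic energy with zero-point energy above the separated molecules at ωB97M-V/def2-TZVP//B3LYP-D3(BJ)/def2-SVP in the gas phase that comes to 10.0 kcal/mol. For comparison, going from electronic energy to electronic energy with zero-point energy at B3LYP-D3(BJ)/def2-SVP in the gas phase moves the barrier, counted from the separated molecules, by 0.7 kcal/mol, which counts as about the same. Enthalpy is the next kind, and here the calculation arrives at a barrier in enthalpy above the separated molecules at ωB97M-V/def2-TZVP//B3LYP-D3(BJ)/def2-SVP in the gas phase that comes to 9.1 kcal/mol. Alongside it, going from electronic energy to enthalpy at B3LYP-D3(BJ)/def2-SVP in the gas phase moves the barrier, counted from the separated molecules, by 0.2 kcal/mol, which counts as about the same.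

What does the free energy make of the same saddle point? The step has a barrier in free energy (harmonic, 1 atm) above the separated molecules at ωB97M-V/def2-TZVP//B3LYP-D3(BJ)/def2-SVP in the gas phase that comes to 23.2 kcal/mol. Beside that figure, going from electronic energy to free energy (harmonic, 1 atm) at B3LYP-D3(BJ)/def2-SVP in the gas phase raises the barrier, counted from the separated molecules, by 13.9 kcal/mol. How far does the treatment of the low modes move it? The computed result is a barrier in free energy (low modes after Grimme, 1 atm) above the separated molecules at ωB97M-V/def2-TZVP//B3LYP-D3(BJ)/def2-SVP in the gas phase that comes to 22.9 kcal/mol. In parallel, going from electronic energy to free energy (low modes after Grimme, 1 atm) at B3LYP-D3(BJ)/def2-SVP in the gas phase raises the barrier, counted from the separated molecules, by 13.6 kcal/mol.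

The standard state of the free energy of a dissolved species is the reference concentration at which that species is taken to be present. With this change of reference, the step shows a barrier in free energy (harmonic, 1 M) above the separated molecules at ωB97M-V/def2-TZVP//B3LYP-D3(BJ)/def2-SVP in the gas phase that comes to 21.3 kcal/mol. The other treatment of the low modes leads to a barrier in free energy (low modes after Grimme, 1 M) above the separated molecules at ωB97M-V/def2-TZVP//B3LYP-D3(BJ)/def2-SVP in the gas phase that comes to 21.0 kcal/mol. Beside these two figures, going from electronic energy to free energy (harmonic, 1 M) at B3LYP-D3(BJ)/def2-SVP in the gas phase raises the barrier, counted from the separated molecules, by 12.0 kcal/mol. Likewise, going from electronic energy to free energy (low modes after Grimme, 1 M) at B3LYP-D3(BJ)/def2-SVP in the gas phase raises the barrier, counted from the separated molecules, by 11.7 kcal/mol.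

The question now turns from the kind of energy to the method, with the structures held as they are. The barrier in electronic energy above the separated molecules in the gas phase, always with the saddle point and the minima on both sides as optimised at B3LYP-D3(BJ)/def2-SVP, comes to 5.0 kcal/mol at B3LYP-D3(BJ)/def2-SVP, 10.4 kcal/mol at B3LYP/6-31G(d), 7.3 kcal/mol at M06-2X/6-31G(d), 9.0 kcal/mol at PBE0-D3(BJ)/def2-TZVP and 9.3 kcal/mol at ωB97M-V/def2-TZVP. Each of the other levels can also be set against the one that produced the geometries. Going from B3LYP-D3(BJ)/def2-SVP to B3LYP/6-31G(d)//B3LYP-D3(BJ)/def2-SVP, in electronic energy in the gas phase, raises the barrier, counted from the separated molecules, by 5.4 kcal/mol. Next, going from B3LYP-D3(BJ)/def2-SVP to M06-2X/6-31G(d)//B3LYP-D3(BJ)/def2-SVP, in electronic energy in the gas phase, raises the barrier, counted from the separated molecules, by 2.3 kcal/mol. Lastly, going from B3LYP-D3(BJ)/def2-SVP to PBE0-D3(BJ)/def2-TZVP//B3LYP-D3(BJ)/def2-SVP, in electronic energy in the gas phase, raises the barrier, counted from the separated molecules, by 4.0 kcal/mol.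

The path ends with a reaction energy of -41.2 kcal/mol in electronic energy between the minima at the two ends of the path at ωB97M-V/def2-TZVP//B3LYP-D3(BJ)/def2-SVP in the gas phase. The same path shows a reaction energy of -34.2 kcal/mol in electronic energy between the minima at the two ends of the path at B3LYP-D3(BJ)/def2-SVP in the gas phase.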